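What the forecaster could see were the structures, the bonds that change, the level and the medium; it could see no number of the calculation. The reaction as drawn is `C[C:6](=[CH2:8])[C@@H:9](C)[C:5](N)=O>>C/[C:6]([CH2:8][C:5](N)=O)=[CH:9]/C`.

In the reactant C5, the carbon of the amide group, is bonded to the stereogenic carbon C9, which also bears a methyl group. C6 carries a methyl group and is joined to the terminal methylene C8 through a double bond. In the product C5 is bonded to C8, and the double bond lies between C6 and C9, where C9 bears a hydrogen and a methyl group. So C5-C8 forms and C9-C5 breaks, while C6-C8 drops to a single bond and C9-C6 rises to a double bond. The open questions concern the height of the barrier, the lengths of the two partial bonds and the position of the saddle point along the path.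

The forecaster reasoned that the amide carbon would migrate across a three-carbon allyl unit in a single sigmatropic shift. It argued that orbital symmetry would disfavour such a thermal shift along one face unless the migrating carbon inverted or lent its own pi system. The forecaster thought the low-lying carbonyl pi-star orbital would soften that problem and leave it in place. The amide nitrogen should feed density into the carbonyl and make C5 a poorer acceptor than a ketone carbon. That donation was expected to push the barrier up slightly. The forecaster concluded that the barrier would stand above those of allowed shifts, and it settled on a single figure.

For the saddle point, the forecaster pictured C5 bridging C8 and C9 through two long partial bonds of like length. It reasoned that the breaking bond would be a little shorter, because the product alkene would be only modestly more stable than the reactant alkene. The forecaster argued that this near-degeneracy of the two ends would make the transition state neither early nor late, but central.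

Turning to the calculation, the level is ωB97M-V/def2-TZVP//B3LYP-D3(BJ)/def2-SVP in the gas phase and the energies are given in electronic energy, unless something else is named; a barrier is counted from the minimum at the reactant end of the path. For the overall change, the calculation finds a -0.5 kcal/mol reaction energy in electronic energy between the minima at the two ends of the path at ωB97M-V/def2-TZVP//B3LYP-D3(BJ)/def2-SVP in the gas phase. The climb to the saddle point comes next. On the geometries optimised at B3LYP-D3(BJ)/def2-SVP, the saddle point's and those of the minima on both sides, the barrier in electronic energy above the minimum at the reactant end of the path in the gas phase comes to 77.9 kcal/mol at B3LYP-D3(BJ)/def2-SVP, 78.7 kcal/mol at M06-2X/def2-TZVP and 80.1 kcal/mol at ωB97M-V/def2-TZVP. The blind forecast of 48.0 kcal/mol for the barrier in electronic energy above the minimum at the reactant end of the path at ωB97M-V/def2-TZVP//B3LYP-D3(BJ)/def2-SVP in the gas phase was 32.1 kcal/mol too low.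

At the saddle point the reacting atoms C5, C8, C6 and C9 form a ring of four atoms. Along the path the bonds change in one stage. For the bond that breaks, the path runs from C9-C5 measuring 1.53 Å at the reactant end of the path to C9-C5 measuring 2.05 Å at the transition state. The forecast of 2.12 Å for C9-C5 was 0.07 Å too long, which counts as a hit. The bond that forms comes with C5-C8 measuring 1.53 Å at the product end of the path, set against C5-C8 measuring 2.03 Å at the transition state. The forecast of 2.18 Å for C5-C8 was 0.15 Å too long, which counts as a hit. C5-C8 at the transition state, 2.03 Å, and C9-C5, 2.05 Å, are about the same.

The electronic structure of the saddle point comes next, and the charges are IAO charges and the bond orders are of Wiberg's kind, in the IAO basis, at B3LYP-D3(BJ)/def2-SVP. The migrating carbon has C5 with a charge of 0.44 e at the reactant end of the path, and then C5 with a charge of 0.45 e at the transition state. The atom it leaves has C9 with a charge of -0.15 e at the reactant end of the path, and then C9 with a charge of -0.20 e at the transition state. The atom it joins has C8 with a charge of -0.32 e at the reactant end of the path, and then C8 with a charge of -0.38 e at the transition state.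

The two sigma bonds show a bond order of 0.43 for C5-C8 and a bond order of 0.42 for C9-C5. Within the three-carbon unit the calculation has a bond order of 1.24 for C9-C6 and a bond order of 1.27 for C6-C8. C5-C8 stands at 45% of its change in bond order, and C9-C5 stands at 57% of its change in bond order. On average the two forming and breaking bonds stand at 51% of their change in bond order, with a synchronicity of 0.89 at the transition state. On the position along the path, the blind forecast that the transition state would be central holds: the saddle point is central.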